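Here is today's case, so read the drawing with me: `O=C/[CH:3]=[CH:8]/[CH:4]=[CH:6]\[CH:10]=[C:7]=[O:1]>>O=C[C@@H:3]1[C:7](=[O:1])[CH:10]=[CH:6][CH:4]=[CH:8]1`. What sits at the two ends of this chain? On C3 you find a formyl group, and C3 also carries one hydrogen. At the other end, C7 is the ketene carbon, double-bonded to O1 on one side and to C10 on the other. Between the two ends run C8, C4, C6 and C10, and each of these carbons carries one hydrogen. Now walk along the chain from C3. C8-C3 is drawn double, C4-C8 single, C6-C4 double, C10-C6 single and C7-C10 double, so the double bonds alternate all the way to the ketene.

What does the product tell you? Look at `O=C[C@H:3]1[CH:8]=[CH:4][CH:6]=[CH:10][C:7]1=[O:1]`: it has a six-membered carbon ring, closed between the two ends of the chain. C7-C3 forms. One bond forms and no bond breaks as drawn, and every other drawn change is a change of order. Where do the double bonds go? C8-C3 drops to a single bond, which leaves C3 with four different groups: its hydrogen, the formyl group, C8 and C7. The product therefore has a stereocentre at C3. C4-C8 rises to a double bond, C6-C4 drops to a single bond, C10-C6 rises to a double bond, and C7-C10 drops to a single bond. And C7 itself? It stays bonded to O1, now as the ketone carbon of the ring, so ketone and formyl groups stand on neighbouring ring carbons.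

How high is the barrier to this ring closure? No structure was relaxed in a solvent: each number there rests on single points at the gas-phase geometries and is set against the gas phase; energies are electronic, at B3LYP-D3(BJ)/def2-SVP, the barrier counted from the minimum at the reactant end of the path; 0.5 kcal/mol or less counts as about the same. The calculation gives the closure of C7-C3 a barrier of 6.4 kcal/mol in the gas phase. With the conductor-like model, acetonitrile raises the barrier by 0.1 kcal/mol; toluene raises it by 0.1 kcal/mol: both count as about the same as in the gas phase. With SMD, acetonitrile leaves the barrier unchanged to the tenth of a kcal/mol; toluene lowers it by 0.1 kcal/mol: both count as about the same as in the gas phase. The conductor-like model and SMD lie within 0.5 kcal/mol of each other in the barrier, for each solvent. The charges are IAO charges. The labelled atoms are, as drawn, O1 and the carbons C3, C8, C4, C6, C10 and C7: C7-C3 forms, C8-C3, C6-C4 and C7-C10 drop to single bonds, C4-C8 and C10-C6 rise to double bonds, and O1-C7 is drawn double on both sides. Signs aside, the labelled atoms bear about as much charge at the transition state as at the reactant end of the path. In every 100 steps computed alike whose labelled atoms bear about as much charge, signs aside, at the transition state, acetonitrile in the conductor-like model lowers the barrier in 51, raises it in 16 and leaves it about the same in 33: this step belongs to the 33 with about the same barrier; in SMD acetonitrile leaves this step's barrier about the same.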